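`CC[C:3](/[CH:2]=[N:8]/c1c(F)c(F)c(F)c(F)c1F)=[N+:1]=[N-:5]`

Notes to self on this one. C3 carries the ethyl group and is the carbon of the diazo unit, with N1 bound to it and N5 at the far end. C2, its neighbour, bears one hydrogen and is double-bonded to N8. N8 carries the pentafluorophenyl ring. As drawn: `CC[C:3](/[CH:2]=[N:8]/c1c(F)c(F)c(F)c(F)c1F)=[N+:1]=[N-:5]>>CC[c:3]1[cH:2][n:8](-c2c(F)c(F)c(F)c(F)c2F)[n:5][n:1]1`.

The step drawn here, read from left to right, is a ring closure of an alpha-diazoimine to a 1,2,3-triazole.

Reading the drawings, N8-N5 forms, N8-C2 and C3-N1 drop to single bonds and C2-C3 rises to a double bond. The new ring in the product has five atoms.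

What should the energies look like from the structures alone? The forecaster reasoned that the diazo group would be a high-energy unit that wanted to join a delocalized ring. The forecaster concluded that the reaction should run strongly downhill. The electron-withdrawing aryl group was thought to trim that drive a bit against an unsubstituted case. The forecaster reasoned that the barrier would depend on how willingly N8 would donate its lone pair. The pentafluorophenyl ring should pull density away from that nitrogen, and that should put the barrier a little above a simple alkyl imine. The forecaster pictured N8 already near N5 in the arrangement as drawn.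

Convention for these notes: unless something else is named, barriers are counted from the minimum at the reactant end of the path and given in electronic energy, in the gas phase, at ωB97M-V/def2-TZVP//B3LYP-D3(BJ)/def2-SVP. The calculation places this step at a barrier of 9.3 kcal/mol at ωB97M-V/def2-TZVP//B3LYP-D3(BJ)/def2-SVP in the gas phase, in electronic energy, above the minimum at the reactant end of the path. The blind forecast of 15.0 kcal/mol for the barrier in electronic energy above the minimum at the reactant end of the path at ωB97M-V/def2-TZVP//B3LYP-D3(BJ)/def2-SVP in the gas phase came out 5.7 kcal/mol too high.

Now the same saddle point, one kind of energy at a time. Zero-point energy is the vibrational energy a molecule keeps even at absolute zero. With that term in, the step has a barrier of 8.9 kcal/mol at ωB97M-V/def2-TZVP//B3LYP-D3(BJ)/def2-SVP in the gas phase, in electronic energy with zero-point energy, above the minimum at the reactant end of the path. Enthalpy brings a barrier of 8.4 kcal/mol at ωB97M-V/def2-TZVP//B3LYP-D3(BJ)/def2-SVP in the gas phase, in enthalpy, above the minimum at the reactant end of the path. Harmonic free energy gives a barrier of 10.0 kcal/mol at ωB97M-V/def2-TZVP//B3LYP-D3(BJ)/def2-SVP in the gas phase, in free energy (harmonic, 1 atm), above the minimum at the reactant end of the path. Treating the low modes after Grimme gives a barrier of 9.6 kcal/mol at ωB97M-V/def2-TZVP//B3LYP-D3(BJ)/def2-SVP in the gas phase, in free energy (low modes after Grimme, 1 atm), above the minimum at the reactant end of the path. Switching the standard state gives a barrier of 9.6 kcal/mol at ωB97M-V/def2-TZVP//B3LYP-D3(BJ)/def2-SVP in the gas phase, in free energy (low modes after Grimme, 1 M), above the minimum at the reactant end of the path.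

Next, the same structures under other functionals. Keeping the structures of the saddle point and of the minima on both sides as B3LYP-D3(BJ)/def2-SVP gave them, the barrier in electronic energy above the minimum at the reactant end of the path in the gas phase is 6.9 kcal/mol at B3LYP-D3(BJ)/def2-SVP, 9.6 kcal/mol at M06-2X/6-31G(d), 7.1 kcal/mol at PBE0-D3(BJ)/def2-SVP, 10.1 kcal/mol at ωB97X-D/def2-TZVP and 9.3 kcal/mol at ωB97M-V/def2-TZVP.

Solvent comes last. Going from the gas phase to a conductor-like polarizable continuum model of acetonitrile at B3LYP-D3(BJ)/def2-SVP, in electronic energy, raises the barrier, counted from the minimum at the reactant end of the path, by 1.2 kcal/mol.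

That leaves where the step leads, the triazole. The step has a reaction energy of -20.0 kcal/mol at ωB97M-V/def2-TZVP//B3LYP-D3(BJ)/def2-SVP in the gas phase, in electronic energy, between the minima at the two ends of the path. The blind forecast of -27.0 kcal/mol for the reaction energy in electronic energy between the minima at the two ends of the path at ωB97M-V/def2-TZVP//B3LYP-D3(BJ)/def2-SVP in the gas phase came out 7.0 kcal/mol too low.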